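The propyl member is drawn as `CCC[C@H:6]1[CH2:9][C:5](=O)[O:2]1>>CCC[CH:6]=[O:2].O=[C:5]=[CH2:9]`, and the trifluoromethyl member as `O=[C:5]1[CH2:9][C@@H:6](C(F)(F)F)[O:2]1>>O=[C:5]=[CH2:9].FC(F)(F)[CH:6]=[O:2]`. The pair shown is made of two reactions of a single class: from left to right as drawn, a [2+2] cycloreversion of a beta-lactone to a ketene and a carbonyl compound each time. The single change between the two structures is the group on C6: a propyl group in the propyl member, a trifluoromethyl group in the trifluoromethyl member. On the left-hand side of each reaction stands one molecule, a beta-lactone with a four-membered ring. On the right-hand side stand two molecules: ketene, the same in both members, and an aldehyde that carries the changed group. For both members, C9-C6 and O2-C5 break. On the right-hand side, C9-C5 rises to a double bond in the ketene, and C6-O2 rises to a double bond in the aldehyde. The changed group sits directly on C6, an atom whose bonds change, on each side: on a ring carbon of the beta-lactone at the left, on the carbonyl carbon of the aldehyde at the right. The ketene holds no atom of it.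

The level B3LYP-D3(BJ)/def2-SVP and electronic energy are common to the four reaction energies; the same structures, those optimised in the gas phase, are used in both media; either member's reaction energy is a difference between the separate, relaxed molecules of the two sides: right-hand side less left-hand side; lower means more negative or less positive, and a lower member is named only where the two differ by more than 1.0 kcal/mol. In the gas phase, 30.9 kcal/mol is computed as the reaction energy of the propyl member, 37.7 kcal/mol as that of the trifluoromethyl member; the difference comes to 6.8 kcal/mol, and the lower value belongs to the propyl member. The reaction energies in a conductor-like polarizable continuum model of acetonitrile are 31.3 kcal/mol (the propyl member) and 38.9 kcal/mol (the trifluoromethyl member): the propyl member is lower in reaction energy by 7.6 kcal/mol. The difference, the trifluoromethyl member's reaction energy less the propyl member's, is itself a reaction energy: that of a formal exchange, the trifluoromethyl member's reaction run forwards and the propyl member's run backwards. From the gas phase to the conductor-like model of acetonitrile, +0.4 kcal/mol is the shift of the propyl member's reaction energy and +1.2 kcal/mol that of the trifluoromethyl member's; that takes the difference from +6.8 kcal/mol to +7.6 kcal/mol: a change of 0.8 kcal/mol. For 170 pairs from 138 reactions of the class, a pair's difference changes by a median of 0.5 kcal/mol, against 0.4 kcal/mol for a reaction energy alone, both as sizes; in eight pairs out of ten the change is 1.0 kcal/mol or less; of 136 pairs with a lower member in the gas phase, that member is still the lower in the conductor-like model of acetonitrile in 129, the other one in none, and the call is too close in 7; this pair is part of that count. Given a further pair from this class, take the difference in the conductor-like model of acetonitrile to be its value in the gas phase: within 1.0 kcal/mol of that value eight times out of ten; the ranking is kept in 129 of 136 ranked pairs; in this class one reaction energy alone shifts no more than a difference changes: 0.4 kcal/mol against 0.5 kcal/mol in the median; agreement between the two settings is counted; the accuracy of the continuum model is a separate matter. For this pair the rule is off by 0.8 kcal/mol, a miss within the 1.0 kcal/mol that covers eight pairs in ten; and the propyl member keeps the lower reaction energy from the gas phase to the conductor-like model of acetonitrile.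

How often such an estimate holds was counted on some computed cases of the class; for further cases it may hold less often.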